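How far along its path does the saddle point of this step lie, and does the step go with its class?

Good question, and the place to start is the drawing, `Cc1cc[c:5](-[c:8]2[n:7][o:9][c:6](=O)[o:1]2)o1>>Cc1cc[c:5]([N:7]=[C:8]=[O:1])o1.O=[C:6]=[O:9]`, with the groups that sit on or next to the reacting atoms. The reactant, `Cc1cc[c:5](-[c:8]2[n:7][o:9][c:6](=O)[o:1]2)o1`, holds two five-membered rings joined by one single bond. One of them is a furan ring with a methyl group on it. The other holds two oxygens, one nitrogen and two carbons. C5 is the furan carbon that bears this second ring, and it is bonded to the furan's ring oxygen and to a ring carbon that carries a hydrogen. The methyl group stands on the other carbon attached to that ring oxygen, and it is attached to none of the labelled atoms. In the second ring, C8 is bonded to C5, N7 and O1. N7 is bonded to O9, O9 to C6, and C6 to O1, which closes the ring. C6 also carries a carbonyl oxygen outside the ring. No hydrogen stands on any labelled atom.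

The step drawn here, read from left to right, is a loss of carbon dioxide from a dioxazolone to an isocyanate (the Lossen type).

Now read the products. One is `Cc1cc[c:5]([N:7]=[C:8]=[O:1])o1`, where the furan ring and its methyl group appear as they did in the reactant, and C5 carries N7, which is doubly bonded to C8, itself doubly bonded to O1. The other is `O=[C:6]=[O:9]`, made of C6, O9 and the carbonyl oxygen. Going from one side to the other, the new bond C5-N7 forms and three bonds break. C5-C8 is the single bond between the two rings, and it is lost. N7-O9 and C6-O1 both belong to the second ring, and each is lost as well. C8-O1, drawn single in the reactant, rises to a double bond. O9-C6, also drawn single in the reactant, rises to a double bond in carbon dioxide. C5 thus exchanges C8 for N7 as its partner, and the two products part from each other. All six changes belong to the same step.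

At B3LYP-D3(BJ)/def2-SVP in the gas phase: electronic energies, counted from the minimum at the reactant end of the path; a bond's progress is the share made of its change in Wiberg bond order between the path's two ends. The step has a barrier of 39.0 kcal/mol and a reaction energy of -46.2 kcal/mol. The saddle point has C5-N7 at 2.08 Å (bond order 0.22), C5-C8 at 1.49 Å (bond order 0.90), N7-O9 at 1.95 Å (bond order 0.35) and C6-O1 at 1.97 Å (bond order 0.29). On the mean the four forming and breaking bonds have come 43% of their way at the saddle point; the 65 steps of its class computed alike show a median of 45%, eight of ten between 44% and 46%: this step lies at the lower edge of that span, within a point of its end. Up to a reaction energy of -46.0 kcal/mol, their median, these steps make up the more downhill half, with saddle points at a median of 45%; the other half at 46%: within a point of each other: in this class the two halves do not part; this step is of the more downhill half. Its class beside two others computed alike, in the order of their median reaction energies; each gives that median and the median of how far the bonds have come at the saddle points: this step's class, 65 steps: -46.0 kcal/mol, 45%; a [2+2] cycloaddition of two ketenes to a 4-alkylidene beta-lactone (the diketene type), 251 steps: -30.8 kcal/mol, 33%; a Cope rearrangement, 509 steps: -2.0 kcal/mol, 49%. On a next step of this step's class allow for one point to either side of the class's median: eight of ten or more of its steps lie within that.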